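`COC[C:3]1([Cl:9])[N:7]=[N:2]1>>COC[C:3][Cl:9].[N:7]#[N:2]`

`FC(F)(F)OC[C:3]1([Cl:9])[N:7]=[N:2]1>>FC(F)(F)OC[C:3][Cl:9].[N:7]#[N:2]`

One class holds both reactions shown: taken from left to right as drawn, either one is a loss of dinitrogen from a diazirine to a carbene.

The one change between the two structures is the ether group: the methoxy member has a methoxy group where the trifluoromethoxy member has a trifluoromethoxy group, with three fluorine atoms in place of the three hydrogen atoms on the outer carbon. On the left-hand side of each reaction stands one molecule, built on a three-membered ring of C3, N7 and N2. C3 is the ring carbon and carries Cl9 and a methylene carbon; N7 and N2 are joined by a double bond. On the right-hand side stand two molecules. One is dinitrogen, N7 and N2 joined by a triple bond. The other is the carbene, with C3 bonded to Cl9 and to the methylene carbon. In both members the bonds C3-N7 and C3-N2 are gone, and the ring with them; the third bond between N7 and N2 is the one that the right-hand side has and the left-hand side has not. The changed group hangs on the methylene carbon through its oxygen atom, on both sides of the arrow. It sits on none of the atoms whose bonds change and next to none of them: the methylene carbon stands between its oxygen and C3.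

Both reaction energies are defined alike: the difference between the separate, relaxed molecules of the two sides, with the left-hand side subtracted; lower means further towards the negative; at 1.0 kcal/mol or less apart, two reaction energies are too close to call; in the solvent model no structure is relaxed again: reactants and products stand as optimised in the gas phase; only the medium changes; the reaction energies stay electronic and at B3LYP-D3(BJ)/def2-SVP. The methoxy member's reaction energy in the gas phase amounts to 13.4 kcal/mol, the trifluoromethoxy member's to 11.7 kcal/mol, so that the trifluoromethoxy member lies 1.7 kcal/mol lower. In a conductor-like polarizable continuum model of acetonitrile the reaction energy of the methoxy member is 11.1 kcal/mol and that of the trifluoromethoxy member 9.7 kcal/mol; the two differ by 1.4 kcal/mol, with the trifluoromethoxy member the lower. The trifluoromethoxy member's reaction energy less the methoxy member's equals the energy of an exchange on paper, in which the trifluoromethoxy member's reaction runs forwards and the methoxy member's backwards. As the medium changes, the methoxy member's reaction energy shifts by -2.3 kcal/mol, the trifluoromethoxy member's by -2.0 kcal/mol; the difference was -1.7 kcal/mol and becomes -1.4 kcal/mol: a change of 0.3 kcal/mol. In this class, where 75 pairs of 57 reactions are counted, this change of medium shifts a reaction energy by 1.6 kcal/mol and the difference within a pair by 0.3 kcal/mol, median sizes; in eight pairs out of ten the difference changes by at most 0.5 kcal/mol; 55 pairs can be ranked in the gas phase, and in the conductor-like model of acetonitrile the ranking is unchanged in 53, reversed in none and lost, as too close, in 2; this pair was itself counted. For a pair of the class that was not counted, take the difference in the conductor-like model of acetonitrile to be its value in the gas phase: within 0.5 kcal/mol of that value eight times out of ten; in 53 of the 55 ranked pairs the lower member stays the same; the 0.3 kcal/mol of a difference compares with 1.6 kcal/mol for a reaction energy on its own: at least double; the accuracy of the continuum model is not what these counts test. The rule, applied to this pair, misses by 0.3 kcal/mol, within the 0.5 kcal/mol allowed; in the gas phase as in the conductor-like model of acetonitrile, the lower reaction energy belongs to the trifluoromethoxy member.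

How often such an estimate holds was counted on some computed cases of the class; for further cases it may hold less often.

B3LYP-D3(BJ)/def2-SVP puts the gas-phase reaction energies too high: on the same geometries ωB97M-V/def2-TZVP gives +7.2 kcal/mol for the methoxy member and +5.5 kcal/mol for the trifluoromethoxy member.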